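What could the forecaster see, and what not? It saw the two drawn molecules, the product, the list of bonds that change and the question. It saw no computed number at all. I start from the same place.

I name the players. In this step partner A is `[CH:7]#[N+:1][NH-:5]`, which bears N1, N5 and C7, and partner B is `[CH2:9]=[CH:2]C(=O)OC(C)(C)C`, which bears C2 and C9. The product is `CC(C)(C)OC(=O)[C@H:2]1[CH2:9][CH:7]=[N:1][NH:5]1`, a ring of five atoms as drawn. Two bonds form. C7-C9 is a new bond between the carbon end of partner A and the methylene end of partner B. N5-C2 is a new bond between the nitrogen end bearing hydrogen and the carbon that carries the ester group. The reacting atoms make a ring of five at the saddle point, and there the ester carbonyl group is s-cis to the reacting double bond beside it. That is all the drawings give me.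

Now the forecast, step by step. The forecaster reasoned that C7 is the nucleophilic end of partner A. It reasoned that the ester group polarizes the alkene, so that C9 should be the end that takes the attack. The forecaster argued that C2 could carry the negative charge that builds up. From this pairing the forecaster expected the carbon-carbon contact to be tighter than the nitrogen-carbon contact at the saddle point. Both guessed distances should then be long ones for forming bonds, with the nitrogen-carbon one the longer.

On the height of the climb, the forecaster thought the unsubstituted partner A should be highly reactive. It reasoned that both molecules are small and that the ester group should tighten the orbital match. The forecaster assumed a strongly exothermic ring closure as well. It concluded that the barrier should be low. It also expected a saddle point lying early on the path, with long forming bonds.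

I move on to the calculation. Geometry comes before energy. I ask how close the two carbons are at the saddle point. The optimised structure has C7-C9 at 2.25 Å at the transition state. On that carbon-carbon distance, the forecast of 2.18 Å for C7-C9 came out 0.07 Å too short, which counts as a hit. For scale, the finished ring shows C7-C9 at 1.51 Å at the product end of the path.

The other contact is next. At the saddle point I find N5-C2 at 2.54 Å at the transition state. The forecast of 2.50 Å for N5-C2 came out 0.04 Å too short, which counts as a hit. The same pair of atoms ends as N5-C2 at 1.47 Å at the product end of the path.

How far have the bonds come? I need a convention here: by bond order is meant the Wiberg bond order in the IAO basis, by charge the IAO charge, at B3LYP-D3(BJ)/def2-SVP. With that fixed, C7-C9 has made 29% of its change in bond order at the transition state, and N5-C2 has made 17% of its change in bond order. The bonds inside the partners have moved too: the calculation finds a C7-N1 bond order of 2.15, an N1-N5 bond order of 1.51 and a C9-C2 bond order of 1.64. Charge has moved as well, and partner A has given up 0.11 e of charge at the transition state. On average the two forming bonds stand at 23% of their change in bond order at the transition state. As to where the saddle point sits on the path, the blind forecast that the transition state would be early holds: the saddle point is early. I also note that the path runs in one stage.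

Now energy. I fix the convention once: the level is ωB97M-V/def2-TZVP//B3LYP-D3(BJ)/def2-SVP in the gas phase and the energies are given in electronic energy, unless something else is named; a barrier is counted from the separated molecules. What does it cost to bend each molecule into shape? Partner A needs 8.7 kcal/mol of electronic energy to distort partner A into its transition-state shape at B3LYP-D3(BJ)/def2-SVP in the gas phase. Partner B needs 3.0 kcal/mol of electronic energy to distort partner B into its transition-state shape at B3LYP-D3(BJ)/def2-SVP in the gas phase. Against these stands an electronic interaction energy of -12.6 kcal/mol between the two distorted partners at the transition state at B3LYP-D3(BJ)/def2-SVP in the gas phase. At the level of the geometry this comes out as a barrier of -0.8 kcal/mol in electronic energy above the separated molecules at B3LYP-D3(BJ)/def2-SVP in the gas phase.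

What lies at the far end? The ring closure comes with a -68.4 kcal/mol reaction energy in electronic energy between the separate, relaxed molecules of the two sides at ωB97M-V/def2-TZVP//B3LYP-D3(BJ)/def2-SVP in the gas phase.

One question is left, the climb itself. The computed answer is a barrier of 2.8 kcal/mol in electronic energy above the separated molecules at ωB97M-V/def2-TZVP//B3LYP-D3(BJ)/def2-SVP in the gas phase. Set against that number, the blind forecast of 8.5 kcal/mol for the barrier in electronic energy above the separated molecules at ωB97M-V/def2-TZVP//B3LYP-D3(BJ)/def2-SVP in the gas phase came out 5.7 kcal/mol too high.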